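`[O:4]=[C:2]=[CH2:3].C[NH:5][N+:6]#[C-:9]`

The bonds of this step change within a ring of five atoms at the transition state, made up of C2 and C3 of the ketene and of N5, N6 and C9 of the isocyanide partner. The ketene is `[O:4]=[C:2]=[CH2:3]`, with its methylene end at C3 and its carbonyl carbon at C2. The second reactant is `C[NH:5][N+:6]#[C-:9]`, in which the amine nitrogen N5 carries a methyl group and a hydrogen and is joined directly to the isocyanide nitrogen N6, whose terminal carbon C9 bears the formal negative charge. The product, `C[NH:5][C:2](=[O:4])[CH2:3][C:9]#[N:6]`, is a cyanoacetamide. Reading the two sides against each other, C3-C9 forms, N5-C2 forms, and N5-N6 breaks. In effect the two-carbon unit of the ketene is inserted between N5 and the isocyanide group, and that group ends up attached through C9, drawn as a nitrile. C3-C2, a double bond in the ketene, drops to a single bond in the amide.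

The drawn structures leave several matters open. Where on the path does the transition state lie? How high is it? Does the nitrogen-nitrogen bond give way in company with the new carbon-carbon bond, or is there a sequence? Is there any resting point between reactants and product?

Two conventions are needed for what comes next. Throughout, by bond order is meant the Wiberg bond order in the IAO basis. As for energies, what follows is electronic energy at B3LYP-D3(BJ)/def2-SVP in the gas phase wherever nothing else is named, with each barrier counted from the complex of the two partners.

The natural place to begin looking is on the climb, where the two new contacts at the ketene carbons and the nitrogen-nitrogen link can be inspected side by side. In the calculation, 25% into the stretch of the path in which the bonds change, the electronic energy at B3LYP-D3(BJ)/def2-SVP in the gas phase stands at 25.5 kcal/mol above the complex of the two partners; C3-C9 is 2.20 Å long (bond order 0.31), N5-C2 is 2.10 Å long (0.28), N5-N6 is 1.40 Å long (1.00).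

The position of the saddle point is the next matter, and the transition state lies at 33% of the stretch of the path in which the bonds change. On how that position is to be classed, judged by how far the bond changes have come, the transition state is early. Its height comes out as a 26.5 kcal/mol barrier in electronic energy above the complex of the two partners at B3LYP-D3(BJ)/def2-SVP in the gas phase. A single-point evaluation on the same geometry returns a 28.9 kcal/mol barrier in electronic energy above the complex of the two partners at ωB97M-V/def2-TZVP//B3LYP-D3(BJ)/def2-SVP in the gas phase.

What of the balance at the saddle point between bond making and bond breaking? For the carbon-carbon contact, C3-C9 is further along than N5-N6 at the transition state; for the amide contact, N5-C2 is further along than N5-N6 at the transition state. Nothing further is claimed here about how the two forming bonds stand relative to one another.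

Beyond the saddle point the atom pair to watch is N5 and N6, still joined in the drawn reactant and separated in the product. Near the product end of the computed path, 98% into the stretch of the path in which the bonds change, the electronic energy at B3LYP-D3(BJ)/def2-SVP in the gas phase stands at 32.3 kcal/mol below the complex of the two partners; C3-C9 is 1.48 Å long (bond order 1.06), N5-C2 is 1.38 Å long (1.13), N5-N6 is 2.14 Å long (0.09).

On the question of a resting point, the path has a single stage. On the question of sequence, along the path N5-N6 lags behind C3-C9.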